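`C[C@:2](c1cccc(Cl)c1)([CH2:9][CH:5]=[CH2:8])[CH:4]=[CH2:1]`

I start with the carbons that carry the change. C2 holds a methyl group, a chlorophenyl ring, the vinyl carbons C4 and C1, and the allyl arm that runs C9, C5, C8. The two alkene ends, C1 and C8, carry only hydrogens. The step as drawn is `C[C@:2](c1cccc(Cl)c1)([CH2:9][CH:5]=[CH2:8])[CH:4]=[CH2:1]>>C/[C:2](c1cccc(Cl)c1)=[CH:4]\[CH2:1][CH2:8][CH:5]=[CH2:9]`.

I read the two sides against each other. C8-C1 forms and C9-C2 breaks. C5-C9 rises to a double bond, and so does C2-C4. C8-C5 drops to a single bond, and so does C4-C1. The step drawn here, read from left to right, is a Cope rearrangement.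

At the saddle point the six reacting atoms form a ring, and the calculation finds it a chair. That saddle point and the minima on both sides were optimised at B3LYP-D3(BJ)/def2-SVP. Each other level I take up is a single point on those structures.

Two questions stay open. How high is the barrier? How far does that number differ from one level to the next?

Unless something else is named, barriers are counted from the reactant at its lowest located minimum and given in electronic energy, in the gas phase, at B3LYP-D3(BJ)/def2-SVP. The step has a barrier of 28.8 kcal/mol above the reactant at its lowest located minimum, in electronic energy at B3LYP-D3(BJ)/def2-SVP in the gas phase. It also carries a -5.7 kcal/mol reaction energy between the reactant and the product, each at its lowest located minimum, in electronic energy at B3LYP-D3(BJ)/def2-SVP in the gas phase.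

Now I change the basis set alone. The new basis set yields a barrier of 28.4 kcal/mol above the reactant at its lowest located minimum, in electronic energy at B3LYP-D3(BJ)/def2-TZVP//B3LYP-D3(BJ)/def2-SVP in the gas phase. For the two ends of the step I get a -5.6 kcal/mol reaction energy between the reactant and the product, each at its lowest located minimum, in electronic energy at B3LYP-D3(BJ)/def2-TZVP//B3LYP-D3(BJ)/def2-SVP in the gas phase. Going from B3LYP-D3(BJ)/def2-SVP to B3LYP-D3(BJ)/def2-TZVP//B3LYP-D3(BJ)/def2-SVP, in electronic energy in the gas phase, moves the barrier, counted from the reactant at its lowest located minimum, by 0.4 kcal/mol: the two values count as about the same.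

Next I take away the dispersion term and stay with the original basis set. The step then shows a barrier of 30.9 kcal/mol above the reactant at its lowest located minimum, in electronic energy at B3LYP/def2-SVP//B3LYP-D3(BJ)/def2-SVP in the gas phase. Its two ends are tied by a -8.6 kcal/mol reaction energy between the reactant and the product, each at its lowest located minimum, in electronic energy at B3LYP/def2-SVP//B3LYP-D3(BJ)/def2-SVP in the gas phase. Going from B3LYP-D3(BJ)/def2-SVP to B3LYP/def2-SVP//B3LYP-D3(BJ)/def2-SVP, in electronic energy in the gas phase, raises the barrier, counted from the reactant at its lowest located minimum, by 2.1 kcal/mol.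

I keep that functional and change the basis set once more. Now the saddle point stands at a barrier of 30.4 kcal/mol above the reactant at its lowest located minimum, in electronic energy at B3LYP/6-31G(d)//B3LYP-D3(BJ)/def2-SVP in the gas phase. The step comes with a -8.8 kcal/mol reaction energy between the reactant and the product, each at its lowest located minimum, in electronic energy at B3LYP/6-31G(d)//B3LYP-D3(BJ)/def2-SVP in the gas phase. Going from B3LYP-D3(BJ)/def2-SVP to B3LYP/6-31G(d)//B3LYP-D3(BJ)/def2-SVP, in electronic energy in the gas phase, raises the barrier, counted from the reactant at its lowest located minimum, by 1.6 kcal/mol.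

One level remains, a different functional on the original basis set. The same structures carry a barrier of 37.0 kcal/mol above the reactant at its lowest located minimum, in electronic energy at ωB97X-D/def2-SVP//B3LYP-D3(BJ)/def2-SVP in the gas phase. Across the step I find a -4.9 kcal/mol reaction energy between the reactant and the product, each at its lowest located minimum, in electronic energy at ωB97X-D/def2-SVP//B3LYP-D3(BJ)/def2-SVP in the gas phase. Going from B3LYP-D3(BJ)/def2-SVP to ωB97X-D/def2-SVP//B3LYP-D3(BJ)/def2-SVP, in electronic energy in the gas phase, raises the barrier, counted from the reactant at its lowest located minimum, by 8.2 kcal/mol.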